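Before any energy is trusted, the structures have to be read. The reactant is `CC(=O)O/[CH:6]=[CH:3]/COC/[CH:9]=[CH:4]/[CH:8]=[CH2:7]`. At one end an acetoxy group hangs on C6, which is doubly bonded to C3. C3 carries a methylene group that leads through an ether oxygen and another methylene group to C9. C9 opens a diene that runs over C4 and C8 to the terminal methylene carbon C7. Alkene and diene therefore belong to one chain, and the partner each needs is already tied to it.

What must change to reach `CC(=O)O[C@H:6]1[CH2:7][CH:8]=[CH:4][C@H:9]2COC[C@@H:3]21`? C7-C6 forms and C9-C3 forms. C8-C4 rises to a double bond. C7-C8 drops to a single bond, C4-C9 drops to a single bond, and C6-C3 drops to a single bond. The product as drawn has a six-membered carbon ring sharing the C9-C3 edge with a five-membered ring that holds the ether oxygen. The acetoxy group stays on C6, next to the ring-fusion carbon C3. The calculation labels the shape of the transition state trans.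

A sceptic now wants to know what a barrier for this step means, and from where it is counted. The convention comes once: barriers are counted from the reactant at its lowest located minimum; unless something else is named they are given in electronic energy, in the gas phase, at B3LYP-D3(BJ)/def2-SVP. The saddle point and the minima on both sides were optimised at that level, and the other levels are single points on those structures.

How high is the climb at the geometry's own level? For this ring closure the optimisation yields a 25.1 kcal/mol barrier in electronic energy above the reactant at its lowest located minimum at B3LYP-D3(BJ)/def2-SVP in the gas phase.

What do the other levels say of the same saddle point? Taking them by name, the single points give a 29.4 kcal/mol barrier in electronic energy above the reactant at its lowest located minimum at M06-2X/def2-TZVP//B3LYP-D3(BJ)/def2-SVP in the gas phase. Next stands a 29.4 kcal/mol barrier in electronic energy above the reactant at its lowest located minimum at ωB97M-V/def2-TZVP//B3LYP-D3(BJ)/def2-SVP in the gas phase. The remaining level returns a 30.0 kcal/mol barrier in electronic energy above the reactant at its lowest located minimum at ωB97X-D/6-311+G(d,p)//B3LYP-D3(BJ)/def2-SVP in the gas phase.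

And where does the step end in energy? At the geometry's own level the ring closure comes with a reaction energy of -33.7 kcal/mol in electronic energy between the separate, relaxed molecules of the two sides at B3LYP-D3(BJ)/def2-SVP in the gas phase. In the same order of levels there follows a reaction energy of -34.2 kcal/mol in electronic energy between the separate, relaxed molecules of the two sides at M06-2X/def2-TZVP//B3LYP-D3(BJ)/def2-SVP in the gas phase. Then comes a reaction energy of -38.0 kcal/mol in electronic energy between the separate, relaxed molecules of the two sides at ωB97M-V/def2-TZVP//B3LYP-D3(BJ)/def2-SVP in the gas phase. The list closes with a reaction energy of -38.2 kcal/mol in electronic energy between the separate, relaxed molecules of the two sides at ωB97X-D/6-311+G(d,p)//B3LYP-D3(BJ)/def2-SVP in the gas phase.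

How far does each barrier stand from that of the geometry's own level? For the saddle point of this step, going from B3LYP-D3(BJ)/def2-SVP to M06-2X/def2-TZVP//B3LYP-D3(BJ)/def2-SVP, in electronic energy in the gas phase, raises the barrier, counted from the reactant at its lowest located minimum, by 4.3 kcal/mol. Likewise, going from B3LYP-D3(BJ)/def2-SVP to ωB97M-V/def2-TZVP//B3LYP-D3(BJ)/def2-SVP, in electronic energy in the gas phase, raises the barrier, counted from the reactant at its lowest located minimum, by 4.3 kcal/mol. Finally, going from B3LYP-D3(BJ)/def2-SVP to ωB97X-D/6-311+G(d,p)//B3LYP-D3(BJ)/def2-SVP, in electronic energy in the gas phase, raises the barrier, counted from the reactant at its lowest located minimum, by 4.9 kcal/mol.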